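`[CoH:3]<-1(<-[C-]#[O+])(<-[C-:4]#[O+])(<-[P:5](C)(C)C)<-[CH:6](OC(N2c3cccc(C)c3C(=O)C[C@@H]2C=C)=O)=[CH2:1]1`

Next to the cobalt sit a hydride, H3, and an alkene, C6-C1, held side-on, and those two groups are where the action is. Here is the step, as drawn: `[CoH:3]<-1(<-[C-]#[O+])(<-[C-:4]#[O+])(<-[P:5](C)(C)C)<-[CH:6](OC(N2c3cccc(C)c3C(=O)C[C@@H]2C=C)=O)=[CH2:1]1>>[Co:3](<-[P:5](C)(C)C)(<-[C-]#[O+])(<-[C-:4]#[O+])[C@H:6](OC(N1c2cccc(C)c2C(=O)C[C@@H]1C=C)=O)[CH3:1]`. At the start Co3 holds trimethylphosphine and two carbon monoxide ligands. The alkene carbon C6 carries the oxygen of a carbamate, and the carbamate nitrogen belongs to a dihydroquinolinone core with a ketone, an aryl methyl group and a further vinyl group. What happens here is a hydride shift from cobalt to the end carbon of a bound alkene. After the step, C6 is an alkyl carbon on cobalt, with C1 as its methyl end and the carbamate oxygen still in place on C6. C1-H3 forms while Co3-H3 and Co3-C1 turn into an agostic contact. The origin of the coordinates and energies is OrbMol v2 (a neural network potential); OrbMol v2 aims to copy ωB97M-V/def2-TZVPD, and a small network trained at this level on similar steps corrected both geometries and energies.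

The drawing leaves several things open. How does the alkene lie against the cobalt-hydride line? At the start the alkene lies across the line from Co3 to H3, and at the saddle point it is still partly turned. Where does the phosphine go while the hydrogen moves? At the start P5 stands beside H3 on Co3, and at the end it still stands beside H3. Does the metal let go of the new methyl group once the hydrogen has crossed? At the end H3 and C1 are held by Co3 in an agostic contact, which the drawing omits. What about other arrangements around the metal, or other parts of the molecule? Forms with the ligands rearranged were not computed. No other reactive group of the molecule was tried. Which spin state applies? All three points were computed as singlets.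

Now the shape at the three points, starting with the contacts around the moving hydrogen. Before the step Co3-H3 is 1.47 Å, at the saddle point 1.49 Å, after the step 1.80 Å. Before the step Co3-C1 is 2.02 Å, at the saddle point 2.06 Å, after the step 2.23 Å. C1-H3 passes from 1.60 Å at the saddle point to 1.15 Å after the step. At the saddle point the angle Co3-H3-C1 comes to 84°. The carbon frame comes next. C6-C1 goes from 1.40 Å through 1.42 Å in the transition structure to 1.50 Å. At the saddle point Co3-C6 is 1.97 Å, after the step 1.92 Å. One carbonyl ligand follows along too. At the saddle point Co3-C4 is 1.79 Å; it is 1.81 Å before the step and 1.76 Å after the step.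

Then the energies. Energies are gas-phase electronic energy, measured from the starting form. The step climbs over a barrier of 15.1 kcal/mol. A single starting conformer lies behind the barrier. The saddle point also sets a return barrier of 13.8 kcal/mol. The end lies 1.3 kcal/mol above the start. The electronic energies hold no zero-point energy, while a hydrogen moves in this step. Which carbon ends on cobalt was set by the drawing and not found by the calculation.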